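`C[c:9]1[n:4][n:6][n:3](-c2ccoc2)[n:7]1`

Two groups sit on the ring as drawn. A methyl group stands on C9, the one carbon atom of the five-membered ring, and a furyl group stands on N3. The other three ring atoms, N4, N6 and N7, are nitrogens that carry no group. C9 and N3 are both bonded to N7, which bridges them on one side of the ring. On the other side the chain runs from C9 to N4, from N4 to N6 and from N6 to N3. The methyl group thus sits next to N4 and N7, and the furyl group next to N6 and N7.

Written with its labels, the step is `C[c:9]1[n:4][n:6][n:3](-c2ccoc2)[n:7]1>>C[C:9]#[N+:7][N-:3]c1ccoc1.[N:4]#[N:6]`.

The step drawn here, read from left to right, is a loss of dinitrogen from a 2,5-disubstituted tetrazole to a nitrile imine.

Which bonds have to go? The drawing settles that. Two ring bonds break, C9-N4 and N3-N6, the two that flank the N4-N6 unit. N4 and N6 leave as `N#N`, drawn with a triple bond. C9, N7 and N3 stay joined in `C[C:9]#[N+:7][N-:3]c1ccoc1`, drawn with a triple bond between C9 and N7, a positive charge on N7 and a negative charge on N3, where the furyl group still stands.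

What should such a split cost? The forecaster reasoned that the ring would have to give up its own stabilization before the nitrogen molecule and the delocalized nitrile imine could pay it back. It thought the groups would help only slightly: the furyl ring should spread the negative charge developing on N3. The forecaster guessed its figure for the barrier from that balance.

Would the two bonds go at one pace? The forecaster argued that they would not. It mistook C9-N4 for the weaker and more polarizable bond, though the weaker of the two is the nitrogen-nitrogen bond N3-N6, and reasoned that C9-N4 would change first, since its cleavage should let C9 begin the triple bond to N7. It expected N3-N6 to trail, since N3 would have to take on anionic character that should become favourable only once the nitrile part was forming.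

And the shape of the path? The forecaster reasoned that the bonds would have to stretch before the nitrogen molecule could release its stabilization. It expected the transition state to be central on the path. It expected a single stage, with no intermediate on the way.

Now comes the path itself, followed from the reactant end to the product end, and two conventions belong in front of it. Barriers are counted from the minimum at the reactant end of the path; unless something else is named they are given in electronic energy, in the gas phase, at B3LYP-D3(BJ)/def2-SVP. The charges are IAO charges and the bond orders are of Wiberg's kind, in the IAO basis.

Where does the transition state lie? The transition state lies at 61% of the stretch of the path in which the bonds change. The two bonds that break are what to look at there. The calculation finds that at 61% of the stretch of the path in which the bonds change the electronic energy at B3LYP-D3(BJ)/def2-SVP in the gas phase is 39.6 kcal/mol above the minimum at the reactant end of the path, with C9-N4 at 1.79 Å (bond order 0.53), N3-N6 at 2.19 Å (0.31). The blind forecast that the transition state would be central does not hold: judged by how far the bond changes have come, the transition state is late.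

How high is that point? The climb comes out as a barrier of 39.6 kcal/mol in electronic energy above the minimum at the reactant end of the path at B3LYP-D3(BJ)/def2-SVP in the gas phase. Beside it stands a barrier of 47.1 kcal/mol in electronic energy above the minimum at the reactant end of the path at ωB97M-V/def2-TZVP//B3LYP-D3(BJ)/def2-SVP in the gas phase. For the height of the climb, the blind forecast of 40.0 kcal/mol for the barrier in electronic energy above the minimum at the reactant end of the path at B3LYP-D3(BJ)/def2-SVP in the gas phase lies 0.4 kcal/mol over the calculated value and counts as a hit.

Do the two bonds change in one go or one after the other? C9-N4 is half changed at 55% of the stretch of the path in which the bonds change, and N3-N6 is half changed at 32% of that stretch. As to the sequence, the blind forecast that C9-N4 would change before N3-N6 along the path does not hold: along the path C9-N4 lags behind N3-N6.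

How many stages does the path take? The forecast that the path would run in one stage holds: the path runs in one stage.

One more point lies beyond the saddle, near the close of the stretch, and the same two bonds are the things to look at there. In the calculation, at 99% of the stretch of the path in which the bonds change the electronic energy at B3LYP-D3(BJ)/def2-SVP in the gas phase is 27.7 kcal/mol above the minimum at the reactant end of the path, with C9-N4 at 2.41 Å (bond order 0.08), N3-N6 at 2.49 Å (0.08).

At 99% of that stretch the path is not yet at its end: the energy there lies 7.7 kcal/mol above the minimum at the product end of the path. The calculation gives a reaction energy of 20.0 kcal/mol in electronic energy between the minima at the two ends of the path at B3LYP-D3(BJ)/def2-SVP in the gas phase.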